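`Cl/[C:11](=[CH:4]/[CH:8]=[CH:9]\[CH:2]=[CH2:7])[CH2:6]c1ccccc1`

A: Start at the two ends of the chain. C6 is a methylene group that bears the phenyl ring, and its neighbour C11 bears the chlorine; C7, at the far end, is a terminal methylene. The step as drawn is `Cl/[C:11](=[CH:4]/[CH:8]=[CH:9]\[CH:2]=[CH2:7])[CH2:6]c1ccccc1>>Cl[C:11](/[CH:4]=[CH:8]\[CH:9]=[CH:2]/[CH3:7])=[CH:6]\c1ccccc1`.

B: Which bonds must change?

A: The H6-C6 bond breaks and the H6-C7 bond forms. Along the chain, C6-C11 rises to a double bond, C11-C4 drops to a single bond, C4-C8 rises to a double bond, C8-C9 drops to a single bond, C9-C2 rises to a double bond and C2-C7 drops to a single bond. The chlorine stays on C11 and the phenyl ring stays on C6, and C7 ends up as a methyl group.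

B: So what do we call it?

A: As drawn, from left to right, this step is a [1,7]-sigmatropic hydrogen shift.

B: Where was the geometry found? And how far does the barrier differ from level to level? Does the reaction energy keep its sign at each level?

A: The saddle point and the minima on both sides were optimised at B3LYP-D3(BJ)/def2-SVP, and every other level is a single point on those geometries. Unless something else is named, an energy here is an electronic energy at B3LYP-D3(BJ)/def2-SVP in the gas phase, and a barrier is counted from the reactant at its lowest located minimum. The calculation gives a 21.4 kcal/mol barrier in electronic energy above the reactant at its lowest located minimum at B3LYP-D3(BJ)/def2-SVP in the gas phase. Beside it stands a reaction energy in electronic energy between the separate, relaxed molecules of the two sides at B3LYP-D3(BJ)/def2-SVP in the gas phase that comes to -1.1 kcal/mol.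

B: Start with the other B3LYP entry, B3LYP/6-31G(d). What comes out there?

A: That single point yields a 25.3 kcal/mol barrier in electronic energy above the reactant at its lowest located minimum at B3LYP/6-31G(d)//B3LYP-D3(BJ)/def2-SVP in the gas phase. Alongside it we have a reaction energy in electronic energy between the separate, relaxed molecules of the two sides at B3LYP/6-31G(d)//B3LYP-D3(BJ)/def2-SVP in the gas phase that comes to -1.8 kcal/mol. Set against B3LYP-D3(BJ)/def2-SVP, B3LYP/6-31G(d)//B3LYP-D3(BJ)/def2-SVP raises the barrier, counted from the reactant at its lowest located minimum, by 3.9 kcal/mol, both in electronic energy in the gas phase.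

B: Now PBE0-D3(BJ)/def2-SVP, and then PBE0-D3(BJ)/def2-TZVP. What does each one give?

A: The former arrives at a 19.5 kcal/mol barrier in electronic energy above the reactant at its lowest located minimum at PBE0-D3(BJ)/def2-SVP//B3LYP-D3(BJ)/def2-SVP in the gas phase, paired with a reaction energy in electronic energy between the separate, relaxed molecules of the two sides at PBE0-D3(BJ)/def2-SVP//B3LYP-D3(BJ)/def2-SVP in the gas phase that comes to -1.2 kcal/mol. Set against B3LYP-D3(BJ)/def2-SVP, PBE0-D3(BJ)/def2-SVP//B3LYP-D3(BJ)/def2-SVP lowers the barrier, counted from the reactant at its lowest located minimum, by 1.9 kcal/mol, both in electronic energy in the gas phase. The latter arrives at a 21.6 kcal/mol barrier in electronic energy above the reactant at its lowest located minimum at PBE0-D3(BJ)/def2-TZVP//B3LYP-D3(BJ)/def2-SVP in the gas phase, paired with a reaction energy in electronic energy between the separate, relaxed molecules of the two sides at PBE0-D3(BJ)/def2-TZVP//B3LYP-D3(BJ)/def2-SVP in the gas phase that comes to -0.6 kcal/mol. Set against B3LYP-D3(BJ)/def2-SVP, PBE0-D3(BJ)/def2-TZVP//B3LYP-D3(BJ)/def2-SVP moves the barrier, counted from the reactant at its lowest located minimum, by 0.2 kcal/mol, which counts as about the same, both in electronic energy in the gas phase.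

B: That leaves ωB97X-D/def2-SVP and ωB97X-D/def2-TZVP. What are the numbers for the same saddle point?

A: The former brings a 23.8 kcal/mol barrier in electronic energy above the reactant at its lowest located minimum at ωB97X-D/def2-SVP//B3LYP-D3(BJ)/def2-SVP in the gas phase, paired with a reaction energy in electronic energy between the separate, relaxed molecules of the two sides at ωB97X-D/def2-SVP//B3LYP-D3(BJ)/def2-SVP in the gas phase that comes to -0.3 kcal/mol. Set against B3LYP-D3(BJ)/def2-SVP, ωB97X-D/def2-SVP//B3LYP-D3(BJ)/def2-SVP raises the barrier, counted from the reactant at its lowest located minimum, by 2.4 kcal/mol, both in electronic energy in the gas phase. The latter brings a 26.4 kcal/mol barrier in electronic energy above the reactant at its lowest located minimum at ωB97X-D/def2-TZVP//B3LYP-D3(BJ)/def2-SVP in the gas phase, paired with a reaction energy in electronic energy between the separate, relaxed molecules of the two sides at ωB97X-D/def2-TZVP//B3LYP-D3(BJ)/def2-SVP in the gas phase that comes to 0.5 kcal/mol. Set against B3LYP-D3(BJ)/def2-SVP, ωB97X-D/def2-TZVP//B3LYP-D3(BJ)/def2-SVP raises the barrier, counted from the reactant at its lowest located minimum, by 4.9 kcal/mol, both in electronic energy in the gas phase.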